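The bonds to make and break can be read straight off the drawing: `FC(F)[CH2:8][OH:6].C/[N:4]=[CH:9]/CCC#N>>FC(F)[CH:8]=[O:6].C[NH:4][CH2:9]CCC#N`. H8-C9 and H6-N4 form, while H8-C8 and O6-H6 break. C8 carries the oxygen, H8 and the difluoromethyl group. In the other molecule, C9 is the imine carbon, with the chain that ends in the cyano group, and N4 bears a methyl group. C8-O6 rises to a double bond, and C9-N4 drops to a single bond. Two hydrogens change partners, and the carbon skeletons of both molecules stay as drawn.

The step drawn here, read from left to right, is an uncatalysed transfer of two hydrogens from an alcohol to an imine.

The saddle point and the minima on both sides were optimised at B3LYP-D3(BJ)/def2-SVP, and every other level in this account is a single point on those same structures. As a synthetic chemist, I pick up a barrier from a paper and plan around it, yet that barrier is always a barrier at some level. So I want to see this one saddle point at several levels. What does each level do to the barrier, and by how much? How high does the saddle point stand at each of them? And how far apart do the two sides of the drawing lie?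

To keep the bookkeeping plain, unless something else is named, barriers are counted from the separated molecules and given in electronic energy, in the gas phase, at B3LYP-D3(BJ)/def2-SVP.

The shifts come first. The opening comparison keeps the basis set of the geometry's level. Set against B3LYP-D3(BJ)/def2-SVP, B3LYP/def2-SVP//B3LYP-D3(BJ)/def2-SVP raises the barrier, counted from the separated molecules, by 6.4 kcal/mol; both barriers are in electronic energy in the gas phase.

The next comparison swaps the basis set. Set against B3LYP-D3(BJ)/def2-SVP, B3LYP-D3(BJ)/6-31G(d)//B3LYP-D3(BJ)/def2-SVP raises the barrier, counted from the separated molecules, by 1.3 kcal/mol; both barriers are in electronic energy in the gas phase.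

Then comes a different functional on the original basis set. Set against B3LYP-D3(BJ)/def2-SVP, PBE0-D3(BJ)/def2-SVP//B3LYP-D3(BJ)/def2-SVP moves the barrier, counted from the separated molecules, by 0.6 kcal/mol: the two values count as about the same; both barriers are in electronic energy in the gas phase.

The remaining two comparisons change both the functional and the basis set. Set against B3LYP-D3(BJ)/def2-SVP, ωB97M-V/def2-TZVP//B3LYP-D3(BJ)/def2-SVP raises the barrier, counted from the separated molecules, by 11.3 kcal/mol; both barriers are in electronic energy in the gas phase. Set against B3LYP-D3(BJ)/def2-SVP, ωB97X-D/def2-TZVP//B3LYP-D3(BJ)/def2-SVP raises the barrier, counted from the separated molecules, by 9.2 kcal/mol; both barriers are in electronic energy in the gas phase.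

With the shifts in hand, the barriers themselves can be read in the same order, starting from the level that supplied the structures. Keeping the structures of the saddle point and of the minima on both sides as B3LYP-D3(BJ)/def2-SVP gave them, the barrier in electronic energy above the separated molecules in the gas phase is 19.4 kcal/mol at B3LYP-D3(BJ)/def2-SVP, 25.8 kcal/mol at B3LYP/def2-SVP, 20.7 kcal/mol at B3LYP-D3(BJ)/6-31G(d), 18.8 kcal/mol at PBE0-D3(BJ)/def2-SVP, 30.7 kcal/mol at ωB97M-V/def2-TZVP and 28.6 kcal/mol at ωB97X-D/def2-TZVP.

Now the two ends of the step, with the alcohol and imine on one side and the two products on the other, each molecule relaxed on its own. The opening entry is a 2.8 kcal/mol reaction energy between the separate, relaxed molecules of the two sides, in electronic energy at B3LYP-D3(BJ)/def2-SVP in the gas phase. Beside it stands a 3.2 kcal/mol reaction energy between the separate, relaxed molecules of the two sides, in electronic energy at B3LYP/def2-SVP//B3LYP-D3(BJ)/def2-SVP in the gas phase. Then comes a 1.9 kcal/mol reaction energy between the separate, relaxed molecules of the two sides, in electronic energy at B3LYP-D3(BJ)/6-31G(d)//B3LYP-D3(BJ)/def2-SVP in the gas phase, and next to that stands a 3.0 kcal/mol reaction energy between the separate, relaxed molecules of the two sides, in electronic energy at PBE0-D3(BJ)/def2-SVP//B3LYP-D3(BJ)/def2-SVP in the gas phase. The entries close with a 3.6 kcal/mol reaction energy between the separate, relaxed molecules of the two sides, in electronic energy at ωB97M-V/def2-TZVP//B3LYP-D3(BJ)/def2-SVP in the gas phase and a 2.3 kcal/mol reaction energy between the separate, relaxed molecules of the two sides, in electronic energy at ωB97X-D/def2-TZVP//B3LYP-D3(BJ)/def2-SVP in the gas phase.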